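`CC(C)[C:8](=[O:10])[CH:6]=[C:9]=[O:2].FC(F)(F)[CH:3]=[O:5]`

Study notes, ketene step. Read the groups off the drawing. C8 carries an isopropyl group and the ketone oxygen O10, and it is joined to C6, which bears one hydrogen. C6 links on to C9, the central carbon of the ketene, with O2 on it. In the aldehyde, C3 bears a trifluoromethyl group, one hydrogen and O5.

The step as drawn: `CC(C)[C:8](=[O:10])[CH:6]=[C:9]=[O:2].FC(F)(F)[CH:3]=[O:5]>>CC(C)[C:8]1=[CH:6][C:9](=[O:2])[O:5][C@H:3](C(F)(F)F)[O:10]1`. The step drawn here, read from left to right, is a [4+2] cycloaddition of an alpha-oxoketene with a carbonyl compound to a 1,3-dioxin-4-one. Two bonds form, O10-C3 and C9-O5. The product ring has six atoms. C8-C6 rises to a double bond, and O10-C8, C6-C9 and C3-O5 each drop to a single bond.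

The forecaster reasoned that C9 would be the most electrophilic site in the system. The acyl group on C8 should add to that pull. Despite the trifluoromethyl group, the forecaster mistook O5 for the best nucleophile present, though the ketone oxygen O10 is more nucleophilic. On that premise, O5 should reach toward C9 while O10 and C3 should stay apart. The trifluoromethyl group should also make C3 strongly electrophilic, so that O10 should close onto it readily. The forecaster concluded that C9-O5 would change before O10-C3. The forecaster judged that the ring would shut in one stage with no intermediate. The forecaster expected an early transition state because both partners should be very reactive. The forecaster inferred a figure for the barrier from that same reactivity.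

One convention for what comes: energies are given in electronic energy at B3LYP-D3(BJ)/def2-SVP in the gas phase, unless something else is named, and a barrier is counted from the complex of the two partners. And for the bonds, by bond order is meant the Wiberg bond order in the IAO basis, by charge the IAO charge.

Keep an eye on O10-C3 and C9-O5: 24% into the stretch of the path in which the bonds change, the electronic energy at B3LYP-D3(BJ)/def2-SVP in the gas phase stands at 5.2 kcal/mol above the complex of the two partners; O10-C3 is 2.15 Å long (bond order 0.17), C9-O5 is 2.33 Å long (0.08). Where does the transition state lie? The transition state comes at 40% of the stretch of the path in which the bonds change. The climb to it comes to an 8.5 kcal/mol barrier in electronic energy above the complex of the two partners at ωB97M-V/def2-TZVP//B3LYP-D3(BJ)/def2-SVP in the gas phase. The path's own profile has a 5.8 kcal/mol barrier in electronic energy above the complex of the two partners at B3LYP-D3(BJ)/def2-SVP in the gas phase. The blind forecast of 11.0 kcal/mol for the barrier in electronic energy above the complex of the two partners at B3LYP-D3(BJ)/def2-SVP in the gas phase was 5.2 kcal/mol too high.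

How far have O10-C3 and C9-O5 moved at that saddle point? The blind forecast that the transition state would be early holds: the two forming bonds have made 21% of their change in bond order at the transition state, on average: by that measure (under 40% early, over 60% late) it is early; where it lies on the way, in per cent of the stretch, is another measure.

Do O10-C3 and C9-O5 change together or one after the other? O10-C3 reaches half of its change at 60% of the stretch of the path in which the bonds change, and C9-O5 reaches half of its change at 66% of that stretch. Concerning the sequence, the blind forecast that C9-O5 would change before O10-C3 along the path has the numbers leaning against it: they put O10-C3 ahead, though not by enough on every measure for a firm call. As for the shape of the path, the forecast that the path would run in one stage holds: along the path the bonds change in one stage.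

Now O10-C3 and C9-O5 once more: 98% into the stretch of the path in which the bonds change, the electronic energy at B3LYP-D3(BJ)/def2-SVP in the gas phase stands at 18.7 kcal/mol below the complex of the two partners; O10-C3 is 1.44 Å long (bond order 0.90), C9-O5 is 1.44 Å long (0.89). At 98% of that stretch the path is not yet at its end: the energy there lies 7.3 kcal/mol above the minimum at the product end of the path. In the calculation the step has a reaction energy of -26.0 kcal/mol in electronic energy between the minima at the two ends of the path at B3LYP-D3(BJ)/def2-SVP in the gas phase.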